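The bonds at issue in `c1(ccc(OCc2nc3ccccc3cc2)[c:5]c1N(C(=O)CCC(OC)=O)C[CH:2]=[CH2:8])C>>[c:5]12c(OCc3ccc4ccccc4n3)ccc(c2N(C(=O)CCC(OC)=O)C[CH:2][CH2:8]1)C` are C8-C5, which forms, and C8-C2, which becomes a single bond. As drawn, no bond breaks. The drawing shows a six-membered ring closure by an aryl radical on an allyl group.

In the reactant, C5 is the aromatic ring carbon that carries the unpaired electron, and it bears no hydrogen. One neighbour of C5 is the ring carbon bonded to nitrogen; the other bears the ether oxygen, whose methylene links to the quinoline unit. The nitrogen carries the allyl group and an acyl chain that ends in a methyl ester. Within the allyl group, C2 is the inner alkene carbon and bears the methylene bonded to nitrogen, while C8 is the terminal methylene. In the product the unpaired electron stands on C2, and the new ring contains the nitrogen and the aromatic carbon bonded to it.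

How close do C5 and C8 come at the saddle point, and how far has C8-C2 stretched there? The optimised saddle point has C8-C5 of length 2.34 Å at the saddle point, alongside a C8-C2 distance of 1.35 Å at the saddle point. For comparison, the two minima show C8-C2 of length 1.32 Å in the path's first minimum and a C8-C2 distance of 1.49 Å at the path's end. For the pair C5 and C8, the optimised structure has a C8-C5 distance of 1.51 Å at the product end.

What is the barrier, and where does the step finish in energy? For the energies, counting starts at the minimum at the start of the path, in gas-phase electronic energy. A neural network potential named OrbMol v2 provided geometries and energies. The computation shows a barrier of 4.5 kcal/mol. For the closure as a whole, it gives a reaction energy of -39.7 kcal/mol, from one end of the path to the other. The barrier rests on one initial conformer. The potential aims to copy ωB97M-V with def2-TZVPD.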